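Which groups sit at the reacting atoms? In the alkyne `COC(=O)CC[C:3]#[CH:7]`, C7 is the terminal carbon of the triple bond and carries one hydrogen. Its neighbour C3 carries a chain of two methylene groups that ends in a methyl ester. In the borane `C1CO[BH:6]O1`, B6 carries H6 and two oxygens of a five-membered ring, whose other two members are methylene carbons.

What does the step make of these two molecules? The reaction as drawn is `COC(=O)CC[C:3]#[CH:7].C1CO[BH:6]O1>>COC(=O)CC/[CH:3]=[CH:7]/[B:6]1OCCO1`. As drawn, from left to right, this step is a hydroboration of an alkyne by a free monomeric borane, boron and hydrogen adding to one side over four centres.

Which bonds change? The B6-H6 bond breaks, and C7-B6 and C3-H6 form in the same step. Boron ends up on the terminal carbon and H6 on the inner one.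

What is new in the product `COC(=O)CC/[CH:3]=[CH:7]/[B:6]1OCCO1`? C3 and C7 are now joined by a double bond. C7 bears the boron ring beside its own hydrogen, and C3 bears the former H6 beside the chain. The chain and the boron ring stand on opposite sides of the double bond.

Electronic energies in the gas phase, barriers from the separated molecules; both levels on geometries from B3LYP-D3(BJ)/def2-SVP. This step's barrier reads 34.8 kcal/mol at M06-2X/def2-TZVP and 33.3 kcal/mol at ωB97M-V/def2-TZVP, a move by -1.5 kcal/mol. The median move among 126 steps of its class computed alike is -0.7 kcal/mol; between -1.6 kcal/mol and -0.2 kcal/mol fall eight of ten moves: this step lies inside that span. The steps scatter around the class's median move, -0.7 kcal/mol, by more than its size, so mind the allowance first; for a next step of this class computed alike, add the class's median to its barrier at M06-2X/def2-TZVP and allow 0.9 kcal/mol either way for the barrier at ωB97M-V/def2-TZVP: of the steps counted, eight of ten or more bear that out. Taken as it is, this step's barrier at M06-2X/def2-TZVP misses the one at ωB97M-V/def2-TZVP by 1.5 kcal/mol; counting the median in, the sum is 34.1 kcal/mol, the distance 0.8 kcal/mol: within the allowance. None of the 126 steps counted is this step.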